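Which bonds change in `C/[CH:7]=[CH:6]/[CH2:5][N+:9](C)(C)[O-:4]>>C[C@@H:7]([CH:6]=[CH2:5])[O:4][N:9](C)C`, and how high is the barrier?

C7-O4 has to be made and C5-N9 has to be broken. As drawn, from left to right, this step is a [2,3]-Meisenheimer rearrangement of an allylic amine oxide. Look at the reactant atom by atom. It is a neutral molecule with two formal charges: N9 is positive and carries two methyl groups, the methylene carbon C5 and O4, and O4 is negative. From C5 the chain runs to C6, which is double-bonded to C7, and C7 bears a methyl group and one hydrogen. In the product, C7-O4 is the new bond, C7-C6 drops to a single bond and C6-C5 rises to a double bond, with C5 now a methylene end. C7 is a stereocentre bearing hydrogen, methyl, O4 and the vinyl group, and N9 is a neutral amine nitrogen on O4.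

On geometries from B3LYP-D3(BJ)/def2-SVP throughout: electronic energies in the gas phase, with barriers from the reactant at its lowest located minimum. The barrier of this step: 22.9 kcal/mol at M06-2X/def2-TZVP; 21.0 kcal/mol at ωB97M-V/def2-TZVP; the move, -1.9 kcal/mol. Eight of ten of the 33 steps of its class computed alike show a move between -1.9 kcal/mol and +0.2 kcal/mol, with a median of -1.5 kcal/mol: this step lies at the lower edge of that span. The class's median move, -1.5 kcal/mol, is smaller than the allowance, so it is the allowance that counts; what carries over to a next step computed alike is the barrier at M06-2X/def2-TZVP plus the class's median, with an allowance of 1.7 kcal/mol, as an estimate of the barrier at ωB97M-V/def2-TZVP: of the steps counted, eight of ten or more bear that out. If nothing is added, this step's barrier at M06-2X/def2-TZVP is 1.9 kcal/mol off the one at ωB97M-V/def2-TZVP; adding the median gives 21.4 kcal/mol and leaves 0.4 kcal/mol: within the allowance. This step is itself among the 33 steps counted.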